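`CCCc1ccc(/[N:7]=[CH:5]/[C:1](C)=[N+:3]=[N-:4])cc1`

The imine nitrogen N7 carries a phenyl ring with a propyl group at the para position. The imine carbon C5 bears one hydrogen and is joined to C1, and C1 carries a methyl group and the diazo group, whose nitrogens are N3 and N4. With these labels, the reaction is `CCCc1ccc(/[N:7]=[CH:5]/[C:1](C)=[N+:3]=[N-:4])cc1>>CCCc1ccc(-[n:7]2[cH:5][c:1](C)[n:3][n:4]2)cc1`. The step drawn here, read from left to right, is a ring closure of an alpha-diazoimine to a 1,2,3-triazole. Reading the two sides against each other, N7-N4 forms. The product has a five-membered ring. N7 still carries the aryl ring, C5 its hydrogen and C1 its methyl group.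

Two matters are open here. How high is the barrier to this step, and what reaction energy separates its two ends? And how far do those numbers differ from level to level when the structures stay as they are?

The saddle point and the minima on both sides were optimised at B3LYP-D3(BJ)/def2-SVP, and every other level discussed below is a single point on those structures. What follows is electronic energy at B3LYP-D3(BJ)/def2-SVP in the gas phase wherever nothing else is named, with each barrier counted from the minimum at the reactant end of the path. For the step itself the calculation finds a barrier of 6.6 kcal/mol in electronic energy above the minimum at the reactant end of the path at B3LYP-D3(BJ)/def2-SVP in the gas phase. The energy balance of the step is a reaction energy of -21.4 kcal/mol in electronic energy between the minima at the two ends of the path at B3LYP-D3(BJ)/def2-SVP in the gas phase.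

The next single point keeps the basis set of the optimisation and uses B3LYP/def2-SVP. The step now shows a barrier of 7.2 kcal/mol in electronic energy above the minimum at the reactant end of the path at B3LYP/def2-SVP//B3LYP-D3(BJ)/def2-SVP in the gas phase, with a reaction energy of -20.5 kcal/mol in electronic energy between the minima at the two ends of the path at B3LYP/def2-SVP//B3LYP-D3(BJ)/def2-SVP in the gas phase. As a shift against the level of the optimisation, going from B3LYP-D3(BJ)/def2-SVP to B3LYP/def2-SVP//B3LYP-D3(BJ)/def2-SVP, in electronic energy in the gas phase, moves the barrier, counted from the minimum at the reactant end of the path, by 0.6 kcal/mol, which counts as about the same.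

What does a change of basis set alone do to these numbers? The single point at B3LYP-D3(BJ)/def2-TZVP keeps the functional of the optimisation. Here the calculation assigns the step a barrier of 7.9 kcal/mol in electronic energy above the minimum at the reactant end of the path at B3LYP-D3(BJ)/def2-TZVP//B3LYP-D3(BJ)/def2-SVP in the gas phase. Its energy balance comes out as a reaction energy of -19.3 kcal/mol in electronic energy between the minima at the two ends of the path at B3LYP-D3(BJ)/def2-TZVP//B3LYP-D3(BJ)/def2-SVP in the gas phase. For the shift, going from B3LYP-D3(BJ)/def2-SVP to B3LYP-D3(BJ)/def2-TZVP//B3LYP-D3(BJ)/def2-SVP, in electronic energy in the gas phase, raises the barrier, counted from the minimum at the reactant end of the path, by 1.3 kcal/mol.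

What does a different functional on the original basis set give? The single point at ωB97X-D/def2-SVP answers with a barrier of 8.1 kcal/mol in electronic energy above the minimum at the reactant end of the path at ωB97X-D/def2-SVP//B3LYP-D3(BJ)/def2-SVP in the gas phase. The two ends of the step stand at a reaction energy of -27.4 kcal/mol in electronic energy between the minima at the two ends of the path at ωB97X-D/def2-SVP//B3LYP-D3(BJ)/def2-SVP in the gas phase. Set against the starting level, going from B3LYP-D3(BJ)/def2-SVP to ωB97X-D/def2-SVP//B3LYP-D3(BJ)/def2-SVP, in electronic energy in the gas phase, raises the barrier, counted from the minimum at the reactant end of the path, by 1.5 kcal/mol.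

The remaining single point, ωB97M-V/def2-TZVP, shares its basis set with B3LYP-D3(BJ)/def2-TZVP. For this saddle point the calculation yields a barrier of 8.8 kcal/mol in electronic energy above the minimum at the reactant end of the path at ωB97M-V/def2-TZVP//B3LYP-D3(BJ)/def2-SVP in the gas phase. The step's energy balance is a reaction energy of -26.7 kcal/mol in electronic energy between the minima at the two ends of the path at ωB97M-V/def2-TZVP//B3LYP-D3(BJ)/def2-SVP in the gas phase. Finally, going from B3LYP-D3(BJ)/def2-SVP to ωB97M-V/def2-TZVP//B3LYP-D3(BJ)/def2-SVP, in electronic energy in the gas phase, raises the barrier, counted from the minimum at the reactant end of the path, by 2.2 kcal/mol.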